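On seeing `CC(C)/[CH:6]=[S+:8]/[O-:2].C/[CH:1]=[CH:3]/c1ccoc1>>CC(C)[C@@H:6]1[S:8][O:2][C@H:1](C)[C@H:3]1c1ccoc1`, the forecaster reasoned that a three-atom unit and a two-carbon unit would close one ring. As drawn, from left to right, this step is a 1,3-dipolar cycloaddition of a sulfine (a thiocarbonyl oxide) to an alkene. Partner A is `CC(C)/[CH:6]=[S+:8]/[O-:2]`, which bears O2, C6 and S8, and partner B is `C/[CH:1]=[CH:3]/c1ccoc1`, which bears C1 and C3. The drawn product holds a five-membered ring of C6, S8, O2, C1 and C3, closed by two new bonds, C6-C3 and O2-C1. C1 carries the methyl group, C3 the furan ring and C6 the isopropyl group.

What would decide the height of the barrier and the look of the saddle point? The forecaster reasoned that O2 would carry most of the negative charge and act as the nucleophilic end. It reasoned that C6 beside the positively charged sulfur would be the electrophilic end. The forecaster thought the furyl group on C3 would push electron density toward C1. That should make C1 the nucleophilic alkene carbon. Oxygen would then meet C1 and C6 would meet C3, which the forecaster judged a poor frontier match. Such a mismatch should raise the barrier somewhat, and it should also keep the transition state balanced. The forecaster concluded that the saddle point would be central. The forecaster expected C6-C3 to be the more developed new bond. O2-C1 would lag and stay longer, since it would reach out from the oxygen on the large sulfur atom.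

Before any distance can mean anything, one thing has to be known: does one saddle point join the two ends? The path runs in one stage, and the saddle point has a single imaginary frequency of 412i cm-1.

How far apart do the reacting carbons stand there? The calculation finds a C6-C3 distance of 2.25 Å at the transition state. The forecast of 2.22 Å for C6-C3 came out 0.03 Å too short, which counts as a hit. And the oxygen end? The same structure has an O2-C1 distance of 2.13 Å. The forecast of 2.38 Å for O2-C1 came out 0.25 Å too long. The path ends with a C6-C3 distance of 1.55 Å at the product end of the path and an O2-C1 distance of 1.44 Å.

A distance says little about how much bond exists at a given point, so bond orders have to be asked for as well. The bond orders are of Wiberg's kind, in the IAO basis and the charges are IAO charges, at B3LYP-D3(BJ)/def2-SVP. The forming bonds stand with a C6-C3 bond order of 0.36 at the transition state and an O2-C1 bond order of 0.33. What of the bonds that must weaken along the way? The same point carries a C6-S8 bond order of 1.31, a C3-C1 bond order of 1.44 and an S8-O2 bond order of 1.11. How far is that along the whole path? C6-C3 has made 37% of its change in bond order, and O2-C1 has made 35% of its change in bond order. On average the two forming bonds stand at 36% of their change in bond order, with a synchronicity of 0.97 at the transition state. The blind forecast that the transition state would be central does not hold: the saddle point is early.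

Does charge cross between the partners on the way up? Partner B has given up 0.10 e of charge at the transition state, and partner A has taken up 0.10 e of charge at the transition state. On the frontier orbitals, the gap from the HOMO of partner A to the LUMO of partner B at B3LYP-D3(BJ)/def2-SVP, 6.3 eV, is larger than the gap from the HOMO of partner B to the LUMO of partner A at B3LYP-D3(BJ)/def2-SVP, 4.0 eV.

Energies remain, and their terms have to be fixed before any figure can be weighed. What follows is electronic energy at ωB97M-V/def2-TZVP on geometries from B3LYP-D3(BJ)/def2-SVP in the gas phase wherever nothing else is named, with each barrier counted from the complex of the two partners. The transition state computed for this step is the endo one. Endo and exo go by the alkene's methyl group here, and not by its aryl group. What does the whole step deliver? The two ends of the path are separated by a reaction energy of -27.2 kcal/mol in electronic energy between the minima at the two ends of the path at ωB97M-V/def2-TZVP//B3LYP-D3(BJ)/def2-SVP in the gas phase. And how high is the climb to the saddle point, and how much does the answer depend on the method? Keeping the structures of the saddle point and of the minima on both sides as B3LYP-D3(BJ)/def2-SVP gave them, the barrier in electronic energy above the complex of the two partners in the gas phase is 16.9 kcal/mol at B3LYP-D3(BJ)/def2-SVP, 19.0 kcal/mol at B3LYP/6-31G(d), 21.5 kcal/mol at ωB97X-D/6-311+G(d,p), 20.5 kcal/mol at ωB97X-D/def2-SVP and 24.5 kcal/mol at ωB97M-V/def2-TZVP. The blind forecast of 18.5 kcal/mol for the barrier in electronic energy above the complex of the two partners at ωB97M-V/def2-TZVP//B3LYP-D3(BJ)/def2-SVP in the gas phase came out 6.0 kcal/mol too low.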